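The bonds you have to make stand in this reaction as drawn, `CC(C)/[CH:9]=[N+:7](/C)[CH2-:5].Br[C:1]#[CH:8]>>CC(C)[C@@H:9]1[N:7](C)[CH2:5][CH:8]=[C:1]1Br`: C9-C1 and C5-C8 form. What has to break? Nothing breaks outright. C9-N7 drops to a single bond, and C1-C8, a triple bond on the left, stands as a double bond on the right. Look at the formal charges too: N7 bears a plus and C5 a minus on the left, and the product carries neither.

Is that the only way to join these two molecules? Take them apart and see. In `CC(C)/[CH:9]=[N+:7](/C)[CH2-:5]`, one reactive end is C9, which bears the isopropyl group, and the other is C5, a methylene end. In `Br[C:1]#[CH:8]`, C1 bears the bromine and C8 bears a hydrogen. Both molecules have two unlike ends, so two pairings are open to you.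

On the substituted carbon at substituted carbon path, C9 bonds to C1 and C5 bonds to C8. That gives `CC(C)[C@H:9]1[C:1](Br)=[CH:8][CH2:5][N:7]1C`, with the bromine on the ring carbon joined to C9. On the substituted carbon at unsubstituted carbon path, C9-C8 and C5-C1 form. That gives `CC(C)[C@H:9]1[CH:8]=[C:1](Br)[CH2:5][N:7]1C`, with the bromine on the ring carbon joined to C5. Count the atoms of either product and you find a ring of five.

That leaves three questions for you. What does each transition state look like? How high is each barrier? Can the calculation tell the two paths apart?

Begin with the substituted carbon at substituted carbon path. Its saddle point shows C9-C1 at 2.61 Å and C5-C8 at 2.68 Å at the transition state of the substituted carbon at substituted carbon path. How far have those bonds come? For that you need a measure, and here the bond orders are of Wiberg's kind, in the IAO basis, at B3LYP-D3(BJ)/def2-SVP. On this measure, the two forming bonds have made 14% of their change in bond order on average at the transition state of the substituted carbon at substituted carbon path.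

Now turn to the substituted carbon at unsubstituted carbon path. Its saddle point shows C9-C8 at 2.72 Å and C5-C1 at 2.60 Å at the transition state of the substituted carbon at unsubstituted carbon path, and the two forming bonds have made 12% of their change in bond order on average.

So much for the geometries; what about the energies? Both paths start from the same two molecules, `[CH2-]/[N+](C)=C\C(C)C` and `C#CBr`. The level is ωB97M-V/def2-TZVP//B3LYP-D3(BJ)/def2-SVP in the gas phase, the energies are given in electronic energy and a barrier is counted from the separated molecules, unless something else is named. What does each path come to from there? The barrier in electronic energy above the separated molecules at ωB97M-V/def2-TZVP//B3LYP-D3(BJ)/def2-SVP in the gas phase on the substituted carbon at substituted carbon path, -1.0 kcal/mol, and that on the substituted carbon at unsubstituted carbon path, -1.3 kcal/mol, are about the same.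

How wide is the gap between them? The barrier in electronic energy above the separated molecules at ωB97M-V/def2-TZVP//B3LYP-D3(BJ)/def2-SVP in the gas phase of the substituted carbon at unsubstituted carbon path and that of the substituted carbon at substituted carbon path lie 0.3 kcal/mol apart, which counts as about the same. Can you name one path over the other, then? The substituted carbon at unsubstituted carbon path and the substituted carbon at substituted carbon path lie too close to name a winner.

Go back to the two transition states and take them one question at a time. Has one path brought its new bonds further than the other? The mean share of their change in bond order that the two forming bonds have made at the transition state of the substituted carbon at substituted carbon path, 14%, and that at the transition state of the substituted carbon at unsubstituted carbon path, 12%, are about the same. Where do the two saddle points stand on their paths? The transition state is early in both paths.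

Inside each path, which new bond is the shorter one? C9-C1 at the transition state of the substituted carbon at substituted carbon path, 2.61 Å, is shorter than C5-C8, 2.68 Å, and C5-C1 at the transition state of the substituted carbon at unsubstituted carbon path, 2.60 Å, is shorter than C9-C8, 2.72 Å. Does that mean one bond has run ahead of its partner? In the calculation, C9-C1 and C5-C8 are about equally far along at the transition state of the substituted carbon at substituted carbon path, and C5-C1 and C9-C8 are about equally far along at the transition state of the substituted carbon at unsubstituted carbon path. How evenly do the pairs of bonds grow, then? The synchronicity at the transition state of the substituted carbon at unsubstituted carbon path, 0.91, is smaller than that at the transition state of the substituted carbon at substituted carbon path, 0.98.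

What about the two rings themselves, with the bromine on different carbons? The reaction energy in electronic energy between the separate, relaxed molecules of the two sides at ωB97M-V/def2-TZVP//B3LYP-D3(BJ)/def2-SVP in the gas phase on the substituted carbon at substituted carbon path, -93.8 kcal/mol, is higher than that on the substituted carbon at unsubstituted carbon path, -94.9 kcal/mol.

And the barriers at the level of the geometries? The barrier in electronic energy above the separated molecules at B3LYP-D3(BJ)/def2-SVP in the gas phase on the substituted carbon at substituted carbon path, -3.8 kcal/mol, and that on the substituted carbon at unsubstituted carbon path, -3.7 kcal/mol, are about the same.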